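`CC(=O)[N-:9][N+:4](C)=[CH2:6].C/[CH:2]=[CH:7]/[N+](=O)[O-]>>CC(=O)[N:9]1[N:4](C)[CH2:6][C@H:2](C)[C@H:7]1[N+](=O)[O-]`

`CC(=O)[N-:9][N+:4](C)=[CH2:6].C/[CH:2]=[CH:7]/C=O>>CC(=O)[N:9]1[N:4](C)[CH2:6][C@H:2](C)[C@H:7]1C=O`

The pair shown is made of two reactions of a single class: from left to right as drawn, a 1,3-dipolar cycloaddition of an azomethine imine to an alkene each time.

The single change between the two reactions sits on C7: the nitro member has a nitro group there, the formyl member a formyl group. On the left-hand side of each reaction stand two separate molecules. One is the same in both members: a chain of N9, N4 and C6, with an acetyl group on N9, a methyl group on N4, and C6 a methylene end doubly bonded to N4; N4 bears a formal positive charge and N9 a formal negative one. The other is the alkene, with C2 doubly bonded to C7, a methyl group on C2 and the changed group on C7. On the right-hand side of each reaction stands one molecule, with a five-membered ring of N9, N4, C6, C2 and C7. The right-hand side has two bonds that the left-hand side lacks: C6-C2 and N9-C7. C6-N4 drops to a single bond, and C2-C7 drops to a single bond; the formal charges on N4 and N9 are gone. The nitro group and the formyl group each sit directly on C7 on both sides: on the left on an atom of the double bond, on the right on a ring carbon that carries the new bond to N9.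

The reaction energies compared are electronic ones, for the gas phase; which member has the lower, that is the more negative, reaction energy is said only for differences above 1.0 kcal/mol; the same structures, those optimised at B3LYP-D3(BJ)/def2-SVP, are used at both levels; one definition serves both members: right-hand side less left-hand side, taken between the separate, relaxed molecules of the two sides.

At B3LYP-D3(BJ)/def2-SVP the reaction energy of the nitro member is -45.5 kcal/mol and that of the formyl member -43.8 kcal/mol; the nitro member's reaction energy is the lower of the two, by 1.7 kcal/mol.

For the reaction energy at ωB97M-V/def2-TZVP the calculation returns -47.7 kcal/mol for the nitro member and -46.2 kcal/mol for the formyl member: the nitro member is lower in reaction energy by 1.5 kcal/mol.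

The difference, the formyl member's reaction energy less the nitro member's, is itself a reaction energy: that of a formal exchange, the formyl member's reaction run forwards and the nitro member's run backwards.

The step from B3LYP-D3(BJ)/def2-SVP to ωB97M-V/def2-TZVP changes the reaction energy of the nitro member by -2.2 kcal/mol and that of the formyl member by -2.4 kcal/mol; the difference reads +1.7 kcal/mol at B3LYP-D3(BJ)/def2-SVP and +1.5 kcal/mol at ωB97M-V/def2-TZVP and so changes by 0.2 kcal/mol.

Within the class (113 counted pairs from 146 reactions), one reaction energy shifts by 1.9 kcal/mol and a pair's difference by 0.5 kcal/mol (median sizes); in eight pairs out of ten the difference changes by 1.0 kcal/mol at most; ranking is possible at B3LYP-D3(BJ)/def2-SVP for 82 pairs: at ωB97M-V/def2-TZVP the ranking comes out the same in 72, opposite in none, too close to call in 10; this pair is part of that count.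

If the pair is a new one of this class, no correction is applied: the difference at B3LYP-D3(BJ)/def2-SVP is taken over at ωB97M-V/def2-TZVP, and eight times out of ten that misses by 1.0 kcal/mol or less; the ranking is kept in 72 of 82 ranked pairs; the 0.5 kcal/mol of a difference compares with 1.9 kcal/mol for a reaction energy on its own: at least double; whether either level is right in itself, these counts do not say.

This pair's own difference changes by 0.2 kcal/mol between the two settings, within the rule's 1.0 kcal/mol; the nitro member stays the lower member, at B3LYP-D3(BJ)/def2-SVP and at ωB97M-V/def2-TZVP.

How often such an estimate holds was counted on some computed cases of the class; for further cases it may hold less often.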